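`CC(C)(C)[N:1]=[N+:5]=[N-:3].C[C:9]#[C:2]Br>>CC(C)(C)[n:1]1[n:5][n:3][c:2](Br)[c:9]1C`

`C=CC[N:1]=[N+:5]=[N-:3].C[C:9]#[C:2]Br>>C=CC[n:1]1[n:5][n:3][c:2](Br)[c:9]1C`

Each of the two reactions drawn here, read from left to right, is a 1,3-dipolar cycloaddition of an azide to an alkyne.

The tert-butyl member and the allyl member share one alkyne, a three-carbon chain whose triple bond joins C9 and C2; C9 carries a methyl group and C2 carries a bromine atom. They also share the azide unit, a chain of three nitrogen atoms in the order N1, N5, N3, with the formal positive charge on N5 and the formal negative charge on N3. In each reaction two bonds form, N1-C9 and N3-C2, and no bond breaks as drawn. Each new bond joins one end of the azide chain to one carbon atom of the alkyne, and the atoms N1, N5, N3, C2 and C9 close into a ring of five. The one group that is changed is the substituent on N1, an atom that acquires a new bond. The group stands directly on that atom and is attached through a carbon atom in both members: the central carbon of the tert-butyl group, or the methylene end of the allyl group, whose carbon-carbon double bond lies beyond that methylene carbon and stays unchanged in the drawing. The products are triazoles with the methyl group on C9, next to N1, and the bromine atom on C2, next to N3: `Cc1c(Br)nnn1C(C)(C)C` from the tert-butyl member and `C=CCn1nnc(Br)c1C` from the allyl member.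

The barriers are told in electronic energy, in the gas phase; gaps of 1.0 kcal/mol or less are left uncalled; the geometries come from B3LYP-D3(BJ)/def2-SVP for both levels; both members' barriers are counted from the separated molecules.

The tert-butyl member's barrier stands at 17.6 kcal/mol and the allyl member's at 15.1 kcal/mol at B3LYP-D3(BJ)/def2-SVP; between the two lies a gap of 2.5 kcal/mol, the allyl member being the lower.

At B3LYP-D3(BJ)/def2-TZVP, the tert-butyl member has a barrier of 20.9 kcal/mol and the allyl member one of 18.9 kcal/mol; between the two lies a gap of 2.0 kcal/mol, the allyl member being the lower.

With the change of level the tert-butyl member's barrier moves by +3.3 kcal/mol and the allyl member's by +3.8 kcal/mol; taken as the allyl member's barrier less the tert-butyl member's, the gap is -2.5 kcal/mol at B3LYP-D3(BJ)/def2-SVP and -2.0 kcal/mol at B3LYP-D3(BJ)/def2-TZVP, a move of 0.5 kcal/mol.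

For the 420 pairs counted in this class, which 327 reactions make up, the same change of level moves a barrier by 3.9 kcal/mol in the median and a pair's gap by 0.3 kcal/mol, sizes without sign; eight of ten gaps move by 0.7 kcal/mol or less; of the 226 pairs whose gap is called at B3LYP-D3(BJ)/def2-SVP, the order is kept at B3LYP-D3(BJ)/def2-TZVP by 183, turned round by 1 and too close to call for 42; this pair is among those counted.

As for a further pair of this class, take the gap at B3LYP-D3(BJ)/def2-SVP as the estimate of the gap at B3LYP-D3(BJ)/def2-TZVP, usually to within 0.7 kcal/mol; the barriers themselves move at least twice as far: 3.9 kcal/mol in the median against 0.3 kcal/mol; these numbers are on the change of level alone, not on how true either level is.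

With 0.5 kcal/mol, the move of this pair's gap lies within the 0.7 kcal/mol that eight of ten keep; the pair's order holds: the allyl member has the lower barrier at B3LYP-D3(BJ)/def2-SVP and at B3LYP-D3(BJ)/def2-TZVP.

How often such an estimate holds was counted on some computed cases of the class; for further cases it may hold less often.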